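`[N-:5]=[N+:1]=[O:3].CC(=O)O[C:4]1=[CH:8]CCC1`

The ring of atoms in which the bonds change has, at the saddle point, five members: O3, N1, N5, C8 and C4. These atoms come from two molecules, and the reaction as drawn is `[N-:5]=[N+:1]=[O:3].CC(=O)O[C:4]1=[CH:8]CCC1>>CC(=O)O[C@:4]12CCC[C@H:8]1[N:5]=[N:1][O:3]2`. As drawn, from left to right, this step is a 1,3-dipolar cycloaddition of nitrous oxide to an alkene.

Nitrous oxide is a chain of three atoms, N5, N1 and O3, joined as drawn by two double bonds. N5 at one end carries a formal negative charge, N1 in the middle carries a formal positive charge, and O3 at the other end carries none. The alkene is a carbocycle of five atoms with one double bond in the ring and an acetoxy group on it. The two carbons of that double bond are C4 and C8, and they differ in what they bear. C4 holds the acetoxy group through its ester oxygen, and its other neighbour in the ring is a methylene. C8 holds one hydrogen, and its other neighbour in the ring is also a methylene. The carbonyl group and the methyl group of the acetoxy group stand further out, beyond the ester oxygen.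

Two bonds form, O3-C4 and N5-C8, and each end of the chain takes one carbon of the double bond. O3 goes to the carbon with the acetoxy group, and N5 goes to the carbon with the hydrogen. N1 takes no new partner. O3-N1 drops to a single bond, and C4-C8 drops to a single bond. N5-N1 is drawn as a double bond on both sides of the arrow. No atom leaves either molecule, and the product as drawn carries no formal charges. In that product C4 holds two oxygens, the ester oxygen and O3, beside C8 and its methylene, while C8 holds N5, its hydrogen, C4 and its methylene. The carbocycle remains, and a second ring, closed through O3, N1 and N5, shares C4-C8 with it. The drawings fix the connections at the two ends of the path; how far these changes have come at the saddle point is a matter for the calculation.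

A bond's progress is the share made of its change in Wiberg bond order from end to end of the path; the energies, electronic, in the gas phase, at B3LYP-D3(BJ)/def2-SVP, count from the complex of the two partners. 26.2 kcal/mol up to the saddle point, -9.1 kcal/mol from end to end of the path. At the saddle point O3-C4 measures 2.17 Å (bond order 0.26) and N5-C8 measures 2.00 Å (bond order 0.44). The 71 steps of its class, computed alike, have a median of 42% for how far the two forming bonds have come at the saddle point, and eight of ten lie between 39% and 46%; here it is 36% on the mean: this step lies under the lower end of that span. Of these steps the half with a reaction energy of +0.9 kcal/mol or under has its saddle points at a median of 40%, the other half at 44%: in this class the bonds have come less far at the saddle points of the steps with the lower reaction energies; this step is of the half with the lower reaction energies. Its class beside two others computed alike, in the order of their median reaction energies; each gives that median and the median of how far the bonds have come at the saddle points: a 1,3-dipolar cycloaddition of an azimine to an alkyne, 158 steps: -51.5 kcal/mol, 30%; a transfer of two hydrogens from formic acid to a carbonyl group, drawn as one step, 66 steps: -17.7 kcal/mol, 42%; this step's class, 71 steps: +0.9 kcal/mol, 42%. On the same geometries the more reliable ωB97M-V/def2-TZVP gives this step a barrier of 30.2 kcal/mol and a reaction energy of -16.4 kcal/mol. At ωB97M-V/def2-TZVP the median reaction energy for this step's class would be about -5 kcal/mol in place of +0.9 kcal/mol, so over half of the steps counted for it are downhill, not uphill.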